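`C[C:2](=O)[NH:1][CH:6](N)N`

Bonds to make and break at N1, C2, C6 and H6, noted for later: `C[C:2](=O)[NH:1][CH:6](N)N>>N[C:6](N)=[NH:1].C[CH:2]=O`. A carbon-hydrogen bond forms, a carbon-hydrogen bond breaks, a carbon-nitrogen bond breaks and a carbon-nitrogen single bond becomes a double bond: this step and the other members of its class, steps that start from one molecule, taken from two public data sets and computed anew, share this pattern of bonds. The class takes in which changing bonds share an atom and leaves out all else in a structure; in size the members go up to 10 non-hydrogen atoms.

Start with the reactant: one amide molecule, nothing else taking part. C2 is the carbonyl carbon. It carries a methyl group and a double bond to oxygen, and its third link goes to N1. N1 is the amide nitrogen, with one hydrogen of its own, and it joins C2 to C6. C6 is a saturated carbon bearing N1, two amino groups and H6. The reacting atoms make a chain: C2 bound to N1, N1 bound to C6, C6 bound to H6. Counting along that chain, H6 and C2 are three bonds apart in the reactant. C6-H6 breaks and C2-H6 forms, so H6 ends up on the carbonyl carbon. N1-C2 breaks, and that link is the one joining the acetyl part to the rest, so one molecule gives two. At the saddle point N1, C2, H6 and C6 make up a ring of four atoms. The products are guanidine, with C6 now bearing a double bond to N1, and acetaldehyde, with C2 now bearing the former H6.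

In this class one molecule passes through the saddle point; level, geometries and harmonic frequencies: B3LYP-D3(BJ)/def2-SVP, gas phase; both barriers count from the minimum at the reactant end of the path. A barrier with zero-point energy is the electronic barrier plus the change in the energy that vibrations retain at absolute zero. For this step the calculation gives 53.4 kcal/mol in electronic energy and 50.1 kcal/mol with zero-point energy: its correction is -3.3 kcal/mol. 83 steps of the class are counted: their median correction is -4.1 kcal/mol, and four of five run from -5.1 kcal/mol to -3.6 kcal/mol; this step's correction lies over that range. For a further step of the class: its electronic barrier less 4.1 kcal/mol, margin 1.0 kcal/mol: enough in at least four of five counted steps. Here: 53.4 kcal/mol less 4.1 kcal/mol leaves 49.3 kcal/mol, against 50.1 kcal/mol computed: 0.8 kcal/mol apart, inside the margin; the margin is the longer of that range's two sides from the median, so a step beyond the end nearer the median can still lie inside it.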